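When you quote the barrier for this step, which number do you actually mean?

Begin with what is drawn: `OC[c:5]1[n:6][n:7][cH:1][n:2][n:8]1.C1CC1[CH:11]=[CH2:10]>>OC[C@:5]12[N:6]=[N:7][C@H:1]([N:2]=[N:8]1)[CH2:10][C@@H:11]2C1CC1`. C5 carries a hydroxymethyl group and C1 carries a hydrogen, and both sit in a six-membered ring with the four nitrogens N2, N6, N7 and N8. C11 carries a cyclopropyl group and C10 is a methylene end. C5-C11 and C1-C10 form, C11-C10 drops to a single bond, and N6-N7 and N8-N2 are drawn as double bonds in the product. As drawn, from left to right, this step is a Diels-Alder reaction of an azine with an alkene or allene.

From these structures the forecaster reasoned that the four ring nitrogens would pull electron density away from C1 and C5. It thought that this pull would drive the addition with an ordinary alkene. It judged that the hydroxymethyl group would leave the ring about as reactive as the parent ring. It reasoned that the cyclopropyl group would raise the nucleophilicity of the alkene a little. The forecaster expected a barrier somewhat below that of the parent ring with ethylene. It reasoned that the step would trade one carbon-carbon pi bond and the weak stabilization of the ring for two new carbon-carbon bonds. It expected a downhill reaction, though one less downhill than an all-carbon counterpart.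

Now we need a convention. The setting, unless another is named: electronic energy, ωB97M-V/def2-TZVP//B3LYP-D3(BJ)/def2-SVP, the gas phase, with a barrier measured from the separated molecules. The calculation finds a barrier that comes to 10.6 kcal/mol in electronic energy above the separated molecules at ωB97M-V/def2-TZVP//B3LYP-D3(BJ)/def2-SVP in the gas phase. The blind forecast of 16.0 kcal/mol for the barrier in electronic energy above the separated molecules at ωB97M-V/def2-TZVP//B3LYP-D3(BJ)/def2-SVP in the gas phase lies 5.4 kcal/mol over the calculated value.

Other kinds of energy can be quoted for the same saddle point. Zero-point energy is the vibrational energy a molecule keeps even at the bottom of its potential well. Counting it gives a barrier that comes to 13.0 kcal/mol in electronic energy with zero-point energy above the separated molecules at ωB97M-V/def2-TZVP//B3LYP-D3(BJ)/def2-SVP in the gas phase. Enthalpy brings a barrier that comes to 11.9 kcal/mol in enthalpy above the separated molecules at ωB97M-V/def2-TZVP//B3LYP-D3(BJ)/def2-SVP in the gas phase. Free energy comes next, with a barrier that comes to 27.4 kcal/mol in free energy (harmonic, 1 atm) above the separated molecules at ωB97M-V/def2-TZVP//B3LYP-D3(BJ)/def2-SVP in the gas phase. The treatment of low modes yields a barrier that comes to 27.3 kcal/mol in free energy (low modes after Grimme, 1 atm) above the separated molecules at ωB97M-V/def2-TZVP//B3LYP-D3(BJ)/def2-SVP in the gas phase. Changing the standard state yields a barrier that comes to 25.5 kcal/mol in free energy (harmonic, 1 M) above the separated molecules at ωB97M-V/def2-TZVP//B3LYP-D3(BJ)/def2-SVP in the gas phase. Both changes at once yield a barrier that comes to 25.4 kcal/mol in free energy (low modes after Grimme, 1 M) above the separated molecules at ωB97M-V/def2-TZVP//B3LYP-D3(BJ)/def2-SVP in the gas phase.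

Now keep the same geometries and change the level of theory. With the saddle point and the minima on both sides kept as optimised at B3LYP-D3(BJ)/def2-SVP, the barrier in electronic energy above the separated molecules in the gas phase comes to 5.3 kcal/mol at B3LYP-D3(BJ)/def2-SVP, 6.7 kcal/mol at M06-2X/6-311+G(d,p), 8.1 kcal/mol at ωB97X-D/def2-SVP and 10.6 kcal/mol at ωB97M-V/def2-TZVP. With B3LYP-D3(BJ)/def2-SVP as the reference, M06-2X/6-311+G(d,p)//B3LYP-D3(BJ)/def2-SVP gives a barrier, counted from the separated molecules, that is 1.4 kcal/mol higher, in electronic energy in the gas phase. Likewise, with B3LYP-D3(BJ)/def2-SVP as the reference, ωB97X-D/def2-SVP//B3LYP-D3(BJ)/def2-SVP gives a barrier, counted from the separated molecules, that is 2.8 kcal/mol higher, in electronic energy in the gas phase.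

Last comes where the step leads. The path closes on a reaction energy that comes to -23.2 kcal/mol in electronic energy between the minima at the two ends of the path at ωB97M-V/def2-TZVP//B3LYP-D3(BJ)/def2-SVP in the gas phase. Next stands a reaction energy that comes to -17.2 kcal/mol in electronic energy between the minima at the two ends of the path at B3LYP-D3(BJ)/def2-SVP in the gas phase. The final figure is a reaction energy that comes to -29.3 kcal/mol in electronic energy between the separate, relaxed molecules of the two sides at ωB97M-V/def2-TZVP//B3LYP-D3(BJ)/def2-SVP in the gas phase. On the reaction energy, the blind forecast of -28.0 kcal/mol for the reaction energy in electronic energy between the separate, relaxed molecules of the two sides at ωB97M-V/def2-TZVP//B3LYP-D3(BJ)/def2-SVP in the gas phase lies 1.3 kcal/mol over the calculated value and counts as a hit.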